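Note to self, groups at the reacting atoms, as drawn in `C[N-:1][N+:5]#[C:8]c1ccc(F)cc1.CO[C:9]#[CH:2]>>CO[c:9]1[n:1](C)[n:5][c:8](-c2ccc(F)cc2)[cH:2]1`: a methyl group on N1, a para-fluorophenyl ring on C8, a methoxy group on C9, a hydrogen on C2. As drawn, from left to right, this step is a 1,3-dipolar cycloaddition of a nitrile imine to an alkyne.

Take the left-hand molecule, `C[N-:1][N+:5]#[C:8]c1ccc(F)cc1`. Its reacting chain is three atoms long: N1, N5, C8. N1 carries the formal negative charge and N5 the formal positive charge, with a single bond from N5 to N1 and a triple bond from N5 to C8. The molecule is neutral overall. The fluorine stands para to the ring carbon bonded to C8, and it is no reacting atom.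

The right-hand molecule, `CO[C:9]#[CH:2]`, is a terminal alkyne. C9 and C2 share a triple bond, C9 bears the oxygen of the methoxy group, and C2 bears the hydrogen.

The labels fix which end meets which: C8 pairs with C2, and N1 pairs with C9. Two bonds form, both between the molecules. C8-C2 forms and joins the aryl-bearing carbon to the hydrogen-bearing alkyne carbon. N1-C9 forms and joins the methylated nitrogen to the methoxy-bearing alkyne carbon. Every atom of both molecules stays in the product.

The product, `CO[c:9]1[cH:2][c:8](-c2ccc(F)cc2)[n:5][n:1]1C`, is a neutral five-membered ring of C9, N1, N5, C8 and C2, with its two nitrogens adjacent. The drawn triple bonds of both reactants and the formal charges are absent from it. In the ring, N1 bears the methyl group, C9 the methoxy group, C8 the fluorophenyl ring and C2 its hydrogen, while N5 bears no substituent.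

Both barriers count from the separated molecules, at B3LYP-D3(BJ)/def2-SVP in the gas phase, with geometries and harmonic frequencies of that level; in this class two molecules meet at the saddle point. Added here is the change in zero-point energy, the energy that a molecule's vibrations keep even at absolute zero. This reaction's barrier: 3.8 kcal/mol in electronic energy, 4.3 kcal/mol with zero-point energy; the correction is +0.5 kcal/mol. In the 108 reactions counted for this class the median correction is +0.8 kcal/mol, four in five from +0.5 kcal/mol to +1.1 kcal/mol. A margin of 0.3 kcal/mol around the electronic barrier plus 0.8 kcal/mol took in at least four in five of these reactions: keep it for a further reaction. 3.8 kcal/mol plus 0.8 kcal/mol makes 4.6 kcal/mol; computed: 4.3 kcal/mol; the gap, 0.3 kcal/mol, lies inside the margin.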